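`C1C[N+:7]([O-:9])=[CH:2]C1.FC(F)C[C:5]#[CH:1]>>FC(F)C[C:5]1=[CH:1][C@@H:2]2CCC[N:7]2[O:9]1`

`C1C[N+:7]([O-:9])=[CH:2]C1.FC[C:5]#[CH:1]>>FC[C:5]1=[CH:1][C@H:2]2CCC[N:7]2[O:9]1`

Read from left to right, both reactions drawn here are of one class: each is a 1,3-dipolar cycloaddition of a nitrone to an alkyne.

The single change between the two structures lies on the methylene carbon attached to C5 of the alkyne: the difluoromethyl member has a difluoromethyl group on that carbon, the fluoro member a fluorine atom. That methylene carbon is next to C5, which gains a bond, and it takes part in no bond change itself. The rest is common to both. The nitrone is a five-membered ring of four carbons and one nitrogen. N7 carries a positive charge and is double-bonded to C2, a ring carbon with one hydrogen, and O9 is bonded to N7 and carries a negative charge. The alkyne is terminal: C1 carries a hydrogen and C5 carries the chain. Two bonds form, C2-C1 and O9-C5. No bond breaks as drawn; C2-N7 drops to a single bond and C1-C5 drops to a double bond. The new ring runs through O9, N7, C2, C1 and C5, and it shares C2-N7 with the old ring. In each product the double bond stands between C1 and C5, C2 is a stereocentre, and the chain stays on C5.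

A barrier means, for both members, the height above the separated molecules; the barriers are given in electronic energy, in the gas phase; at 1.0 kcal/mol or less a gap counts as too close to call; one set of geometries, from B3LYP-D3(BJ)/def2-SVP, serves both levels.

The difluoromethyl member's barrier stands at 11.3 kcal/mol and the fluoro member's at 10.1 kcal/mol at M06-2X/def2-TZVP; between the two lies a gap of 1.2 kcal/mol, the fluoro member being the lower.

At ωB97M-V/def2-TZVP one finds a barrier of 9.9 kcal/mol for the difluoromethyl member and of 8.9 kcal/mol for the fluoro member, a gap of 1.0 kcal/mol: too close to call.

Going from M06-2X/def2-TZVP to ωB97M-V/def2-TZVP, the barrier of the difluoromethyl member moves by -1.4 kcal/mol, that of the fluoro member by -1.2 kcal/mol; the gap between the two, counted as the fluoro member's barrier less the difluoromethyl member's, changes from -1.2 kcal/mol to -1.0 kcal/mol, by 0.2 kcal/mol.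

With 292 pairs of 296 reactions of this class counted, a gap moves by 0.2 kcal/mol in the median where a barrier moves by 1.2 kcal/mol (sizes alone), and by 0.3 kcal/mol or less in eight pairs of ten; 196 of the pairs have a gap that is called at M06-2X/def2-TZVP: at ωB97M-V/def2-TZVP the order is kept in 182 of these, turned round in none and too close to call in 14; this pair is among those counted.

For a further pair of this class, the estimate of the gap at ωB97M-V/def2-TZVP is the gap at M06-2X/def2-TZVP, to within 0.3 kcal/mol in eight cases of ten; a single barrier is another matter: its median move, 1.2 kcal/mol, is at least twice the gap's, 0.2 kcal/mol; the 0.3 kcal/mol comes from the spread of the gaps' moves and says nothing of the error of either level.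

This pair's own move of the gap, 0.2 kcal/mol, lies within the 0.3 kcal/mol that covers eight cases of ten; the pair's order, called at M06-2X/def2-TZVP, comes too close to call at ωB97M-V/def2-TZVP.

How often such an estimate holds was counted on some computed cases of the class; for further cases it may hold less often.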